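In the five-membered ring of `Cl[c:8]1[cH:5][cH:2][cH:7]o1`, the oxygen atom is bonded to two carbons, C8 and C7. C8 carries the chlorine atom and C7 carries a hydrogen. C5 and C2 complete the ring between them, each with one hydrogen of its own. In `[CH2:6]=[C:4](C)C=O` the carbon-carbon double bond joins C4 and C6: C6 is a methylene end, whereas C4 carries a methyl group and a formyl group. The reaction as drawn is `Cl[c:8]1o[cH:7][cH:2][cH:5]1.C[C:4](C=O)=[CH2:6]>>C[C@:4]1(C=O)[C@@H:7]2O[C@@:8](Cl)([CH:5]=[CH:2]2)[CH2:6]1`.

The step drawn here, read from left to right, is a Diels-Alder reaction.

Two bonds form in the drawing, C8-C6 and C7-C4. C8, the carbon with the chlorine, is joined to the methylene end, and C7 is joined to the carbon with the methyl and formyl groups. C8-C5, C2-C7 and C6-C4 each drops to a single bond, and C5-C2 rises to a double bond. The oxygen atom stays bonded to C8 and C7, and so it bridges the new skeleton of the product.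

The saddle point and the minima on both sides were optimised at B3LYP-D3(BJ)/def2-SVP. At that saddle point the reacting atoms form a ring of six atoms, and the transition state is endo, with the formyl carbonyl s-cis to the reacting double bond beside it. Every other level here is a single point on those structures. What does each change of level do to the barrier, how high is the barrier at each level, and what is the reaction energy at each?

Barriers are counted from the separated molecules; unless something else is named they are given in electronic energy, in the gas phase, at B3LYP-D3(BJ)/def2-SVP.

The shifts come one single point at a time. In electronic energy in the gas phase, the change from B3LYP-D3(BJ)/def2-SVP to B3LYP/6-31G(d)//B3LYP-D3(BJ)/def2-SVP raises the barrier, counted from the separated molecules, by 8.8 kcal/mol. The next single point brings a second functional name. In electronic energy in the gas phase, the change from B3LYP-D3(BJ)/def2-SVP to M06-2X/6-311+G(d,p)//B3LYP-D3(BJ)/def2-SVP raises the barrier, counted from the separated molecules, by 2.2 kcal/mol. Three single points remain, sharing a third functional name and differing in basis set. For the first of the three, in electronic energy in the gas phase, the change from B3LYP-D3(BJ)/def2-SVP to ωB97X-D/6-311+G(d,p)//B3LYP-D3(BJ)/def2-SVP raises the barrier, counted from the separated molecules, by 4.5 kcal/mol. For the second, in electronic energy in the gas phase, the change from B3LYP-D3(BJ)/def2-SVP to ωB97X-D/def2-SVP//B3LYP-D3(BJ)/def2-SVP raises the barrier, counted from the separated molecules, by 3.3 kcal/mol. For the third, in electronic energy in the gas phase, the change from B3LYP-D3(BJ)/def2-SVP to ωB97X-D/def2-TZVP//B3LYP-D3(BJ)/def2-SVP raises the barrier, counted from the separated molecules, by 7.4 kcal/mol.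

The barriers themselves come next, in the same order, headed by the level of the geometry. Keeping the structures of the saddle point and of the minima on both sides as B3LYP-D3(BJ)/def2-SVP gave them, the barrier in electronic energy above the separated molecules in the gas phase is 15.7 kcal/mol at B3LYP-D3(BJ)/def2-SVP, 24.5 kcal/mol at B3LYP/6-31G(d), 17.9 kcal/mol at M06-2X/6-311+G(d,p), 20.2 kcal/mol at ωB97X-D/6-311+G(d,p), 19.0 kcal/mol at ωB97X-D/def2-SVP and 23.1 kcal/mol at ωB97X-D/def2-TZVP.

Now the reaction energies, level by level and in the same order. The calculation gives a reaction energy of -7.9 kcal/mol in electronic energy between the separate, relaxed molecules of the two sides at B3LYP-D3(BJ)/def2-SVP in the gas phase. Beside it stands a reaction energy of -0.8 kcal/mol in electronic energy between the separate, relaxed molecules of the two sides at B3LYP/6-31G(d)//B3LYP-D3(BJ)/def2-SVP in the gas phase. Next comes a reaction energy of -12.8 kcal/mol in electronic energy between the separate, relaxed molecules of the two sides at M06-2X/6-311+G(d,p)//B3LYP-D3(BJ)/def2-SVP in the gas phase. The series continues with a reaction energy of -12.8 kcal/mol in electronic energy between the separate, relaxed molecules of the two sides at ωB97X-D/6-311+G(d,p)//B3LYP-D3(BJ)/def2-SVP in the gas phase. After that stands a reaction energy of -13.8 kcal/mol in electronic energy between the separate, relaxed molecules of the two sides at ωB97X-D/def2-SVP//B3LYP-D3(BJ)/def2-SVP in the gas phase. The series closes with a reaction energy of -9.2 kcal/mol in electronic energy between the separate, relaxed molecules of the two sides at ωB97X-D/def2-TZVP//B3LYP-D3(BJ)/def2-SVP in the gas phase.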